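I start at the reactant end, and I write the step down as drawn: `N#C[C:4]#[CH:3].C[S:9][OH:8]>>C[S@:9]([C:4](C#N)=[CH2:3])=[O:8]`. Two molecules stand on the left. In one, C3 carries a single hydrogen, C3 and C4 share a triple bond, and C4 carries the cyano group. The other has a methyl group on S9, then O8 on S9, then H8 on O8. The right side is one molecule. There C3 carries two hydrogens, and one of them is the former H8. C4 carries the cyano group and S9. S9 keeps its methyl group and O8, and H8 has gone from O8.

As drawn, from left to right, this step is a syn addition of a sulfenic acid to an alkyne over five centres, giving the vinyl sulfoxide.

Now I commit to the bookkeeping. O8-H8 breaks. C3-H8 forms. C4-S9 forms. C3-C4 is drawn double on the right, and S9-O8 is drawn double there too. C3 takes H8 and C4 takes S9. I fix that assignment in my head and move on.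

What stays open is how the path runs, and for that I need numbers. Two conventions come first. By bond order is meant the Wiberg bond order in the IAO basis, by charge the IAO charge. Also, unless something else is named, an energy here is an electronic energy at B3LYP-D3(BJ)/def2-SVP in the gas phase and a barrier is counted from the complex of the two partners.

I go to the path now. I look at three pairs of atoms: C3 and H8, C4 and S9, O8 and H8. In the calculation, 3% into the stretch of the path in which the bonds change, the electronic energy at B3LYP-D3(BJ)/def2-SVP in the gas phase stands at 3.0 kcal/mol above the complex of the two partners; C3-H8 is 1.95 Å long (bond order 0.06), C4-S9 is 2.88 Å long (0.06), O8-H8 is 0.98 Å long (0.81).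

Next I want the top of the climb. Where does the transition state lie? The transition state is reached at 52% of the stretch of the path in which the bonds change.

I take the same three bonds again: C3-H8, C4-S9, O8-H8. On the computed path, 52% into the stretch of the path in which the bonds change, the electronic energy at B3LYP-D3(BJ)/def2-SVP in the gas phase stands at 10.7 kcal/mol above the complex of the two partners; C3-H8 is 1.50 Å long (bond order 0.32), C4-S9 is 2.39 Å long (0.35), O8-H8 is 1.12 Å long (0.56).

I write down the climb as a barrier that comes to 10.7 kcal/mol above the complex of the two partners, in electronic energy at B3LYP-D3(BJ)/def2-SVP in the gas phase. Beside it stands a barrier that comes to 14.4 kcal/mol above the complex of the two partners, in electronic energy at ωB97M-V/def2-TZVP//B3LYP-D3(BJ)/def2-SVP in the gas phase.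

Now the hydrogen. Do O8-H8 and C3-H8 change together, or one after the other? Along the path O8-H8 and C3-H8 change together.

Is this transition state early or late? Early or late is judged here by the bond orders: on average the three forming and breaking bonds have come 37% of their way at the transition state (early under 40%, late over 60%), which makes it early; the place on the way, in per cent of the stretch, is a second measure.

That leaves the bond to sulfur. Where on the stretch does C4-S9 pass the middle of its change? C4-S9 has made half of its change by 56% of the stretch of the path in which the bonds change.

The point at 52% of the stretch of the path in which the bonds change is not the path's end: its energy stands 32.1 kcal/mol above the minimum at the product end of the path. I end with a reaction energy that comes to -21.4 kcal/mol between the minima at the two ends of the path, in electronic energy at B3LYP-D3(BJ)/def2-SVP in the gas phase. A basis as small as def2-SVP describes oxidised sulfur poorly. B3LYP-D3(BJ)/def2-SVP puts this step's reaction energy too high: on the same geometries ωB97M-V/def2-TZVP gives -30.1 kcal/mol.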